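`C[CH:1]=[CH2:9].C=N[CH:4](C)[CH:2]=[C:3]=C`

C4 carries a methyl group, the hydrogen H4, C2, and a nitrogen joined by a double bond to a methylene group. C2 belongs to an allene unit: C3 is the central carbon of that unit, and the unit ends in a methylene group. In the other molecule, C1 carries a methyl group and is doubly bonded to C9, a methylene end. The step as drawn is `C[CH:1]=[CH2:9].C=N[CH:4](C)[CH:2]=[C:3]=C>>C=N/[C:4](C)=[CH:2]\[C:3](=C)[CH:1](C)[CH3:9]`.

Which bonds have to change? H4 moves from C4 to C9. C9-H4 forms, C1-C3 forms, and C4-H4 breaks. C4-C2 rises to a double bond, C3-C2 drops to a single bond, and C1-C9 drops to a single bond.

Where was the structure of this step found? The saddle point, at which the reacting atoms form a ring of six atoms, and the minima on both sides were optimised at B3LYP-D3(BJ)/def2-SVP. Every other level here is a single point on those geometries.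

How high is the barrier, and how far does the number differ from level to level? What follows is electronic energy at B3LYP-D3(BJ)/def2-SVP in the gas phase wherever nothing else is named, with each barrier counted from the separated molecules. The calculation gives a barrier of 27.4 kcal/mol in electronic energy above the separated molecules at B3LYP-D3(BJ)/def2-SVP in the gas phase.

What comes out when the energies are taken anew on these structures? One single point yields a barrier of 35.3 kcal/mol in electronic energy above the separated molecules at M06-2X/def2-TZVP//B3LYP-D3(BJ)/def2-SVP in the gas phase. Another single point yields a barrier of 36.6 kcal/mol in electronic energy above the separated molecules at ωB97M-V/def2-TZVP//B3LYP-D3(BJ)/def2-SVP in the gas phase.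

What is each shift against the level of the optimisation? In electronic energy in the gas phase, the change from B3LYP-D3(BJ)/def2-SVP to M06-2X/def2-TZVP//B3LYP-D3(BJ)/def2-SVP raises the barrier, counted from the separated molecules, by 7.9 kcal/mol. Turning to the remaining single point, in electronic energy in the gas phase, the change from B3LYP-D3(BJ)/def2-SVP to ωB97M-V/def2-TZVP//B3LYP-D3(BJ)/def2-SVP raises the barrier, counted from the separated molecules, by 9.2 kcal/mol.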